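Two bonds have to be made in `Cl[c:5]1o[cH:1][cH:3][cH:2]1.c1coc(C[CH:6]=[O:7])c1>>Cl[C@@:5]12O[C@@H:1]([CH:3]=[CH:2]1)[O:7][C@H:6]2Cc1ccco1`: C5-C6 and C1-O7 form. As drawn, C2-C3 rises to a double bond, while C5-C2, C3-C1 and C6-O7 each drop to a single bond. On the left, C5 and C1 are the ring carbons flanking the oxygen of the chlorinated furan ring, and C6 and O7 are the two ends of the aldehyde group. On the right, C5 still carries the chlorine, and C6 carries the methylene group bearing the second furan ring. The step drawn here, read from left to right, is a hetero-Diels-Alder reaction of a diene with a heterodienophile.

The saddle point and the minima on both sides were optimised at B3LYP-D3(BJ)/def2-SVP, and every other level named below is a single point on those structures. At the saddle point the reacting atoms form a ring of six atoms, and the shape is endo. How high does the saddle point stand above the separated molecules at each level? By how much does that height differ from the height at the geometry's own level? And on which side of zero does the reaction energy fall at each level?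

For what follows, here the level is B3LYP-D3(BJ)/def2-SVP in the gas phase, energies are told in electronic energy and a barrier is measured from the separated molecules, save where something else is named. The shifts come one level at a time, and the opening level is the one with a functional of its own. With B3LYP-D3(BJ)/def2-SVP as the reference, M06-2X/def2-TZVP//B3LYP-D3(BJ)/def2-SVP gives a barrier, counted from the separated molecules, that is 3.2 kcal/mol higher, in electronic energy in the gas phase. The next three levels share one functional and differ in basis set. For the first of them, with B3LYP-D3(BJ)/def2-SVP as the reference, ωB97X-D/def2-SVP//B3LYP-D3(BJ)/def2-SVP gives a barrier, counted from the separated molecules, that is 2.0 kcal/mol higher, in electronic energy in the gas phase. For the second, with B3LYP-D3(BJ)/def2-SVP as the reference, ωB97X-D/def2-TZVP//B3LYP-D3(BJ)/def2-SVP gives a barrier, counted from the separated molecules, that is 5.7 kcal/mol higher, in electronic energy in the gas phase. For the third, with B3LYP-D3(BJ)/def2-SVP as the reference, ωB97X-D/6-311+G(d,p)//B3LYP-D3(BJ)/def2-SVP gives a barrier, counted from the separated molecules, that is 2.9 kcal/mol higher, in electronic energy in the gas phase.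

The barriers themselves take the same order, behind the reference that the shifts were counted from. That reference is a barrier that comes to 19.7 kcal/mol above the separated molecules, in electronic energy at B3LYP-D3(BJ)/def2-SVP in the gas phase. The opening level then gives a barrier that comes to 22.9 kcal/mol above the separated molecules, in electronic energy at M06-2X/def2-TZVP//B3LYP-D3(BJ)/def2-SVP in the gas phase. The first of the three levels with the shared functional gives a barrier that comes to 21.7 kcal/mol above the separated molecules, in electronic energy at ωB97X-D/def2-SVP//B3LYP-D3(BJ)/def2-SVP in the gas phase. The second gives a barrier that comes to 25.4 kcal/mol above the separated molecules, in electronic energy at ωB97X-D/def2-TZVP//B3LYP-D3(BJ)/def2-SVP in the gas phase. The third gives a barrier that comes to 22.6 kcal/mol above the separated molecules, in electronic energy at ωB97X-D/6-311+G(d,p)//B3LYP-D3(BJ)/def2-SVP in the gas phase.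

The two sides of the arrow remain to be set against each other, with the chlorinated ring and the aldehyde on the left and the bridged product on the right. The reference level gives a reaction energy that comes to 1.6 kcal/mol between the separate, relaxed molecules of the two sides, in electronic energy at B3LYP-D3(BJ)/def2-SVP in the gas phase. The opening level gives a reaction energy that comes to -0.6 kcal/mol between the separate, relaxed molecules of the two sides, in electronic energy at M06-2X/def2-TZVP//B3LYP-D3(BJ)/def2-SVP in the gas phase. The three levels with the shared functional give, in turn, a reaction energy that comes to -2.0 kcal/mol between the separate, relaxed molecules of the two sides, in electronic energy at ωB97X-D/def2-SVP//B3LYP-D3(BJ)/def2-SVP in the gas phase, a reaction energy that comes to 2.1 kcal/mol between the separate, relaxed molecules of the two sides, in electronic energy at ωB97X-D/def2-TZVP//B3LYP-D3(BJ)/def2-SVP in the gas phase and a reaction energy that comes to -0.6 kcal/mol between the separate, relaxed molecules of the two sides, in electronic energy at ωB97X-D/6-311+G(d,p)//B3LYP-D3(BJ)/def2-SVP in the gas phase.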